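`CC[C:4]1=[CH:5][S:7][C:8](C)(C)[CH:3]=[CH:9]1>>CC/[C:4]([CH:5]=[S:7])=[CH:9]/[CH:3]=[C:8](C)C`

`C[C:8]1(C)[CH:3]=[CH:9][C:4](C=O)=[CH:5][S:7]1>>C[C:8](C)=[CH:3]/[CH:9]=[C:4](/C=O)[CH:5]=[S:7]`

One class holds both reactions shown: taken from left to right as drawn, either one is a six-electron ring opening of a 2H-thiopyran, in which the bond from sulfur to the saturated ring carbon breaks, to an open-chain thiocarbonyl compound with a cis middle double bond.

In both the ethyl member and the formyl member, the left-hand side is a six-membered ring of five carbons and one sulfur, read round as C4, C5, S7, C8, C3, C9, with two methyl groups on C8. The double bonds of that ring are C4-C5 and C3-C9. The right-hand side of each member is an open chain, with S7 as a thiocarbonyl sulfur on C5 at one end and C8 with its two methyl groups at the other. The bond changes are told once for both members. S7-C8 breaks. S7-C5 rises to a double bond. C8-C3 rises to a double bond, and C9-C4 rises to a double bond. C3-C9 drops to a single bond, and C4-C5 drops to a single bond. The one group that is changed is the substituent on C4: an ethyl group in the ethyl member, a formyl group in the formyl member. On each side of each reaction it sits directly on C4, an atom whose bonds to C5 and C9 both change.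

Neither the kind of energy nor the medium changes: each number is an electronic reaction energy in the gas phase; the same structures, those optimised at B3LYP-D3(BJ)/def2-SVP, are used at both levels; lower means more negative or less positive, and a lower member is named only where the two differ by more than 1.0 kcal/mol; a reaction energy is, for both members, the difference between the reactant and the product, each at its lowest located minimum, left-hand side subtracted from right-hand side.

The ethyl member's reaction energy at B3LYP-D3(BJ)/def2-SVP amounts to 10.5 kcal/mol, the formyl member's to 12.9 kcal/mol; the difference comes to 2.4 kcal/mol, and the lower value belongs to the ethyl member.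

The reaction energies at B3LYP-D3(BJ)/def2-TZVP are 10.3 kcal/mol (the ethyl member) and 13.1 kcal/mol (the formyl member): a difference of 2.8 kcal/mol, and the ethyl member lies lower.

The difference, the formyl member's reaction energy less the ethyl member's, is what a formal exchange would cost or give: the formyl member's reaction forwards together with the ethyl member's backwards.

As the level changes, the ethyl member's reaction energy shifts by -0.2 kcal/mol, the formyl member's by +0.2 kcal/mol; with its sign, the difference is +2.4 kcal/mol before and +2.8 kcal/mol after the change, 0.4 kcal/mol apart.

For 263 pairs from 242 reactions of the class, one reaction energy shifts by 0.6 kcal/mol and a pair's difference by 0.4 kcal/mol (median sizes); in eight pairs out of ten the difference changes by 0.7 kcal/mol at most; for the 222 pairs that can be ranked at B3LYP-D3(BJ)/def2-SVP, the ranking at B3LYP-D3(BJ)/def2-TZVP is the same in 216, reversed in none and too close to call in 6; this pair was itself counted.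

If the pair is a new one of this class, carry the difference at B3LYP-D3(BJ)/def2-SVP over unchanged; eight times out of ten the difference at B3LYP-D3(BJ)/def2-TZVP lies within 0.7 kcal/mol of that; the lower member stays the lower in 216 of 222 pairs that can be ranked; one reaction energy alone shifts by 0.6 kcal/mol in the median, more than the 0.4 kcal/mol of a difference but short of double; agreement between the two settings is counted; the accuracy of either level is a separate matter.

Carried over unchanged, this pair's difference would be off by 0.4 kcal/mol, within the 0.7 kcal/mol allowed; at B3LYP-D3(BJ)/def2-SVP as at B3LYP-D3(BJ)/def2-TZVP, the lower reaction energy belongs to the ethyl member.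

How often such an estimate holds was counted on some computed cases of the class; for further cases it may hold less often.

With the geometries unchanged, a better level, ωB97M-V/def2-TZVP, gives reaction energies of +17.5 kcal/mol for the ethyl member and +19.1 kcal/mol for the formyl member.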